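In the amine oxide `[CH2:2]=[C:8](COC(C)=O)[CH2:4][N+:1](C)(C)[O-:5]`, N1 bears a formal positive charge, two methyl groups, the oxygen O5 with a formal negative charge, and the methylene carbon C4. C4 links N1 to C8, the inner carbon of the alkene. C8 also bears a methylene group carrying the ester group, and C2 is the bare methylene end of the double bond. The step as drawn is `CC(=O)OC[C:8](=[CH2:2])[CH2:4][N+:1](C)(C)[O-:5]>>CC(=O)OC[C:8]([CH2:2][O:5][N:1](C)C)=[CH2:4]`. The step drawn here, read from left to right, is a [2,3]-Meisenheimer rearrangement of an allylic amine oxide. C2-O5 forms and C4-N1 breaks, while C8-C4 rises to a double bond and C2-C8 drops to a single bond.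

From the structures alone, one would expect the charge separation of the reactant to be eager for relief. A dative nitrogen-oxygen bond and a carbon-nitrogen bond should give way to a carbon-oxygen bond and a nitrogen-oxygen single bond, which the forecaster mistakenly took to be stronger than the dative one (such a bond is longer and no stronger), and on that reasoning the step should run downhill. The forecaster pictured a compact and well organized cyclic transition state. It reasoned that the adjacent positive nitrogen would loosen the allylic carbon-nitrogen bond. It judged the ester group too remote to affect the barrier much, and it judged the two methyl groups on nitrogen unproblematic.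

For the numbers that follow, here the level is ωB97M-V/def2-TZVP//B3LYP-D3(BJ)/def2-SVP in the gas phase, energies are told in electronic energy and a barrier is measured from the reactant at its lowest located minimum, save where something else is named. The calculation arrives at a barrier that comes to 24.7 kcal/mol above the reactant at its lowest located minimum, in electronic energy at ωB97M-V/def2-TZVP//B3LYP-D3(BJ)/def2-SVP in the gas phase. On the height of the climb, the blind forecast of 22.0 kcal/mol for the barrier in electronic energy above the reactant at its lowest located minimum at ωB97M-V/def2-TZVP//B3LYP-D3(BJ)/def2-SVP in the gas phase lies 2.7 kcal/mol under the calculated value.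

The kinds of energy can now be taken in turn. Next comes a barrier that comes to 23.2 kcal/mol above the reactant at its lowest located minimum, in electronic energy with zero-point energy at ωB97M-V/def2-TZVP//B3LYP-D3(BJ)/def2-SVP in the gas phase. The enthalpy entry is a barrier that comes to 23.1 kcal/mol above the reactant at its lowest located minimum, in enthalpy at ωB97M-V/def2-TZVP//B3LYP-D3(BJ)/def2-SVP in the gas phase. Passing to free energy yields a barrier that comes to 23.4 kcal/mol above the reactant at its lowest located minimum, in free energy (harmonic, 1 atm) at ωB97M-V/def2-TZVP//B3LYP-D3(BJ)/def2-SVP in the gas phase.

The treatment of low modes after Grimme gives each vibration an entropy between that of a harmonic oscillator and that of a free rotor, closer to the rotor the softer the vibration, while zero-point energy and enthalpy stay harmonic. That treatment yields a barrier that comes to 23.3 kcal/mol above the reactant at its lowest located minimum, in free energy (low modes after Grimme, 1 atm) at ωB97M-V/def2-TZVP//B3LYP-D3(BJ)/def2-SVP in the gas phase. In the other standard state, the harmonic treatment gives a barrier that comes to 23.4 kcal/mol above the reactant at its lowest located minimum, in free energy (harmonic, 1 M) at ωB97M-V/def2-TZVP//B3LYP-D3(BJ)/def2-SVP in the gas phase. The low-mode treatment there gives a barrier that comes to 23.3 kcal/mol above the reactant at its lowest located minimum, in free energy (low modes after Grimme, 1 M) at ωB97M-V/def2-TZVP//B3LYP-D3(BJ)/def2-SVP in the gas phase.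

A second starting point lies on the path itself, and counting from it gives a barrier that comes to 23.4 kcal/mol above the minimum at the reactant end of the path, in electronic energy at ωB97M-V/def2-TZVP//B3LYP-D3(BJ)/def2-SVP in the gas phase.

Where does the step lead? The step has a -11.0 kcal/mol reaction energy between the reactant and the product, each at its lowest located minimum, in electronic energy at ωB97M-V/def2-TZVP//B3LYP-D3(BJ)/def2-SVP in the gas phase. Its path has a -12.3 kcal/mol reaction energy between the minima at the two ends of the path, in electronic energy at ωB97M-V/def2-TZVP//B3LYP-D3(BJ)/def2-SVP in the gas phase. The geometry method has a -15.3 kcal/mol reaction energy between the minima at the two ends of the path, in electronic energy at B3LYP-D3(BJ)/def2-SVP in the gas phase. The blind forecast of -30.0 kcal/mol for the reaction energy in electronic energy between the reactant and the product, each at its lowest located minimum at ωB97M-V/def2-TZVP//B3LYP-D3(BJ)/def2-SVP in the gas phase lies 19.0 kcal/mol under the calculated value.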